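Trifluoromethyl groups stand on both molecules of the step `FC(F)(F)c1cccc([C:1]([CH:7]=[C:9]=[O:6])=[O:3])c1.FC(F)(F)[CH:5]=[O:10]>>FC(F)(F)c1cccc([C:1]2=[CH:7][C:9](=[O:6])[O:10][C@@H:5](C(F)(F)F)[O:3]2)c1`: one directly on C5, the aldehyde carbon, and one on the benzene ring attached to C1, in the meta position. As drawn, from left to right, this step is a [4+2] cycloaddition of an alpha-oxoketene with a carbonyl compound to a 1,3-dioxin-4-one. The alpha-oxoketene contributes the four-atom unit O3, C1, C7, C9, in which double, single and double bonds alternate. O3 is the oxygen of an aryl ketone, and its carbon C1 bears the substituted benzene ring and C7. C7 carries one hydrogen and is doubly bonded to C9, and C9 carries O6 by a second double bond and bears no further substituent. The other molecule is trifluoroacetaldehyde, in which C5 bears one hydrogen and the trifluoromethyl group and is doubly bonded to O10. Two bonds form, and both join the two molecules: O3-C5 and C9-O10. Each end of the four-atom unit thus takes one atom of the aldehyde. Within that unit, O3-C1 drops to a single bond, C1-C7 rises to a double bond and C7-C9 drops to a single bond. In the aldehyde, C5-O10 drops to a single bond. O6-C9 is drawn as a double bond on both sides of the arrow. The product holds a new six-membered ring of four carbons and two oxygens. In it, C5 bears two ring oxygens, its hydrogen and the trifluoromethyl group, and is drawn as a single stereocentre, while C9 is now the carbonyl carbon of a cyclic ester. Gas phase, electronic energies, barriers from the complex of the two partners; the geometries come from B3LYP-D3(BJ)/def2-SVP. At B3LYP-D3(BJ)/def2-SVP the saddle point lies 3.2 kcal/mol below the separated molecules and above the complex to which they first bind, 9.9 kcal/mol below them: the barriers here count from that complex. The depth of the complex is no sharp number here: in a double-zeta basis close partners borrow each other's basis functions, and that lowers both the complex and the transition state by a few kcal/mol against the separated molecules. Between B3LYP-D3(BJ)/def2-SVP and B3LYP-D3(BJ)/def2-TZVP this step's barrier moves by +1.0 kcal/mol: from 6.7 kcal/mol to 7.7 kcal/mol. Its class, 248 steps computed alike, has a median of +1.7 kcal/mol for that change, with eight of ten from +0.8 kcal/mol to +2.4 kcal/mol: this step lies inside that span. What to allow for on a next step of this class computed alike: 0.9 kcal/mol around the barrier at B3LYP-D3(BJ)/def2-SVP with the class's median added, as in eight of ten or more of these steps. This step's own sum, 8.4 kcal/mol, misses its barrier at B3LYP-D3(BJ)/def2-TZVP by 0.7 kcal/mol: within the allowance; taken as it is, the barrier at B3LYP-D3(BJ)/def2-SVP misses that at B3LYP-D3(BJ)/def2-TZVP by 1.0 kcal/mol; this step is itself among the 248 steps counted.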